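At which point of its path does the saddle point of the step `C[C@:8]1([C:1](=O)CC#N)[CH:2]=[CH:9][CH:4]=[CH:7]1>>C[C:8]1=[CH:7][CH:4]=[CH:9][C@@H:2]1[C:1](=O)CC#N` lie, and where does that place it among the steps of its class?

The bond C1-C2 has to be made and the bond C1-C8 has to be broken, and these two are the only bonds that form or break. As drawn, from left to right, this step is a [1,5]-sigmatropic shift of an acyl group around a cyclopentadiene ring.

The reactant `C[C:8]1([C:1](=O)CC#N)[CH:2]=[CH:9][CH:4]=[CH:7]1` is built on a ring of five carbons with two double bonds in it. By the labels, the ring runs C8, C2, C9, C4, C7 and back to C8. The two double bonds are C2-C9 and C4-C7. C8 is the one ring atom outside both double bonds: it carries no hydrogen and bears two substituents, a methyl group and the acyl group, whose carbonyl carbon is C1. C1 is double-bonded to oxygen and carries a methylene group, and that methylene group carries the cyano group. C2 and C7 are the two ring neighbours of C8, and each bears one hydrogen, as do C9 and C4.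

The product `C[C:8]1=[CH:7][CH:4]=[CH:9][C@@H:2]1[C:1](=O)CC#N` has the same ring, with C1 now attached to the neighbouring ring atom C2. C2 keeps its hydrogen, gains the acyl group and becomes the ring atom outside both double bonds. C8 keeps its methyl group, gives up the acyl group and becomes a carbon of a ring double bond. Four ring bonds change their order in the same step: C8-C7 rises to a double bond, C9-C4 rises to a double bond, C2-C9 drops to a single bond and C4-C7 drops to a single bond. C2 and C8 are joined by a single bond on both sides of the reaction.

The acyl group arrives with its atoms as they were: carbonyl, methylene and cyano group stay in one piece on C1. The methyl group stands on C8 in both structures, on the atom that C1 leaves and next to the atom that C1 reaches. C8 of the reactant, bearing methyl, acyl, C2 and C7, is not a stereocentre, since only the labels tell its ring branches apart; C2 is the stereocentre of the product, bearing hydrogen, acyl, C8 and C9.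

A bond's progress is the share made of its change in Wiberg bond order from end to end of the path; the energies, electronic, in the gas phase, at B3LYP-D3(BJ)/def2-SVP, count from the minimum at the reactant end of the path. The barrier comes to 19.7 kcal/mol, the reaction energy to -2.7 kcal/mol. At the saddle point C1-C2 measures 1.86 Å (bond order 0.46) and C1-C8 measures 1.86 Å (bond order 0.46). At the saddle point the two forming and breaking bonds have come 49% of their way on the mean; its class, 97 steps computed alike, has a median of 50%, with eight of ten from 48% to 52%: this step lies at the lower edge of that span, within a point of its end. Up to a reaction energy of -1.7 kcal/mol, their median, these steps make up the half with the lower reaction energies, with saddle points at a median of 49%; the other half at 50%: within a point of each other: in this class the two halves do not part; this step is of the half with the lower reaction energies. Beside two other classes computed alike, from the most downhill on, each with its median reaction energy and the median of how far the bonds have come at its saddle points: a 1,3-dipolar cycloaddition of an azomethine ylide to an alkene, 258 steps: -43.0 kcal/mol, 27%; a 4 pi electrocyclic ring closure of a pentadienyl cation, 55 steps: -19.9 kcal/mol, 29%; this step's class, 97 steps: -1.7 kcal/mol, 50%. Eight of ten or more of the steps of this step's class keep within 2 points of its median; allow for as much on a next step of the class.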